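Which atoms of these two molecules end up bonded, and how far can one step of this kind guide me on the next?

Start with the drawing and with what sits on the reacting atoms: `CC(=O)c1cccc([C:9]#[N+:3][S-:6])c1.N#C[C:4]#[C:7]C#N>>CC(=O)c1cccc(-[c:9]2[n:3][s:6][c:7](C#N)[c:4]2C#N)c1`. C9 carries a benzene ring, and that ring bears an acetyl group in the meta position. C4 and C7 each carry a cyano group, and neither bears a hydrogen. S6 is the end of the chain C9, N3, S6, bonded to N3 alone. N3 has a formal positive charge and S6 a formal negative charge.

The step drawn here, read from left to right, is a 1,3-dipolar cycloaddition of a nitrile sulfide to an alkyne.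

On the left stand two separate molecules. The nitrile sulfide is `CC(=O)c1cccc([C:9]#[N+:3][S-:6])c1`, and the alkyne is `N#CC#CC#N`. The two ends of the alkyne bear the same group, so one product is drawn for either pairing of its carbons with C9 and S6. On the right stands one molecule, `CC(=O)c1cccc(-c2nsc(C#N)c2C#N)c1`, with a new five-membered ring made of three carbons, one nitrogen and one sulfur.

Two bonds form, C9-C4 and S6-C7, and the drawing marks none as broken. The ring runs from N3 through S6, C7, C4 and C9 and back to N3. C9-N3 and C4-C7 are each drawn triple on the left and stand as ring bonds on the right. Neither N3 nor S6 has a formal charge in the product. C9 is bonded to the benzene ring, N3 and C4, and the cyano group on C4 stands next to that benzene ring.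

Both levels are run on one set of geometries, from B3LYP-D3(BJ)/def2-SVP; the comparison is of electronic energies in the gas phase; reaction energies are differences between the separate, relaxed molecules of the two sides.

This step's reaction energy is -77.8 kcal/mol at B3LYP-D3(BJ)/def2-SVP and -76.7 kcal/mol at B3LYP-D3(BJ)/def2-TZVP; that is a shift of +1.1 kcal/mol.

Among the 396 steps counted for this class, the same change of level shifts the reaction energy by +3.0 kcal/mol in the median, by +1.8 kcal/mol to +4.3 kcal/mol in eight of ten; this step is among those counted and lies under that span.

For a further step in this class, add 3.0 kcal/mol to the value at B3LYP-D3(BJ)/def2-SVP, and the result estimates its reaction energy at B3LYP-D3(BJ)/def2-TZVP, allowing 1.3 kcal/mol, as far as that span reaches from the median; the margin tells how well the one level can stand in for the other in this class, not how accurate either is.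

For this step the rule yields -77.8 kcal/mol plus 3.0 kcal/mol, that is -74.8 kcal/mol, against -76.7 kcal/mol at B3LYP-D3(BJ)/def2-TZVP, a gap of 1.9 kcal/mol, outside the margin. On the same geometries the more reliable ωB97M-V/def2-TZVP gives this step a reaction energy of -89.2 kcal/mol.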